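Here is the step as drawn: `[c:8]1cc(/N=C(/Nc2c(cc(OC)c(c2)Cl)OC)S)cc(c1N(C[CH:2]=[CH2:1])C(=O)c1occc1)OC>>O(C)c1c(cc(c(OC)c1)N/C(=N/c1cc(c2N(C[C@@H:2]([c:8]2c1)[CH2:1])C(c1ccco1)=O)OC)S)Cl`. In the reactant, C8 is the ring carbon with the unpaired electron. One of its neighbours in the ring bears a hydrogen, and the other bears a nitrogen. That nitrogen holds a furoyl group and an allyl chain, whose inner carbon C2 is double-bonded to the terminal carbon C1. The drawing shows a five-membered ring closure by an aryl radical onto an allyl group. One new bond has to form, C2-C8, and no bond breaks as drawn. C1-C2 becomes single, and in the product C1 is a methylene end carrying the unpaired electron.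

Two questions follow from the drawing. How far apart are C2 and C8 at the saddle point? And how much has the double bond C1-C2 stretched there? The computed structure has C2-C8 of length 2.30 Å at the saddle, beside C2-C8 at 1.52 Å at the path's product end. For the allyl bond, the computation finds C1-C2 of length 1.32 Å at the path's reactant end, C1-C2 at 1.35 Å in the transition structure and C1-C2 at 1.48 Å at the path's end.

How high is the climb to that structure, and where does the step finish? For the energies, barriers count from the path's first minimum, in gas-phase electronic energy. Both energies and geometries come from OrbMol v2 (a neural network potential). The ring closure has a 4.4 kcal/mol barrier. It comes with a reaction energy of -32.0 kcal/mol, from the first minimum to the last. The barrier comes from a single initial conformer. The potential was built to copy ωB97M-V/def2-TZVPD.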